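The bonds at stake change in `[Cu:1]<-1(<-[CH2:4]=[CH:5]1CCCC[C@@H]1CC(=O)N1Cc1nnn(c1)-c1cccc(Cl)c1)([B:2]1OCCO1)<-[P:3](C)(C)c1ccccc1>>[Cu:1](<-[P:3](C)(c1ccccc1)C)[C@H:5](CCCC[C@H]1N(C(=O)C1)Cc1nnn(-c2cccc(c2)Cl)c1)[CH2:4][B:2]1OCCO1`: by the drawing, C4-B2 forms while Cu1-B2 and Cu1-C4 break. The step is the shift of a boryl group from copper to the end carbon of a bound alkene. An arrow shows a ligand atom that lends electrons to the metal, and arrows from neighbouring carbons stand together for one side-on hold. At the start Cu1 carries dimethylphenylphosphine and a boryl group. In the drawing, B2 sits in a five-membered ring with two oxygens, and the alkene carbons C4 and C5 both lie on Cu1. C4 is the terminal carbon, while C5 carries a saturated chain that ends at a four-membered ring amide. The nitrogen of that amide leads through a methylene to a five-membered ring with three nitrogens, and this ring bears a chlorophenyl group. None of that far substituent takes part in the bond changes. Geometries and energies are those of the neural network potential OrbMol v2; OrbMol v2 approximates ωB97M-V/def2-TZVPD, and a small network trained at that level on similar steps corrected energies and geometries alike.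

The drawing leaves several matters open. Which alkene carbon takes boron, and which keeps copper? The drawing set the direction of addition, the calculation did not choose it, and the direction that puts Cu1 on C4 is not covered here. Does any other part of the molecule compete for the boryl group? No other reactive group of the molecule was tested. Which spin state applies? The complex was computed as a singlet throughout. What of the steps around this one in the catalytic cycle? The remaining steps of the cycle were left out.

The account then rests on the starting form, the top of the barrier and the final form. Does boron part from copper on the way up? Cu1-B2 is 2.05 Å both in the starting form and at the top of the barrier. How does the terminal carbon behave? Cu1-C4 is 2.07 Å in the starting form, 2.00 Å at the top of the barrier and 2.95 Å in the final form. What happens to the alkene bond itself? C5-C4 measures 1.48 Å at the top of the barrier, against 1.37 Å in the starting form and 1.56 Å in the final form. And the inner alkene carbon? At the top of the barrier Cu1-C5 reads 1.99 Å; it is 2.13 Å in the starting form and 1.96 Å in the final form. Does the phosphine stay in place throughout? In the starting form Cu1-P3 is 2.26 Å, at the top of the barrier 2.17 Å, in the final form 2.21 Å. Where does the new bond stand? The saddle-point length of C4-B2 is left out, as the method fixes it less well. In the final form C4-B2 measures 1.55 Å. The final drawing places Cu1 on C5 and on P3, with B2 attached to C4 and its ring intact.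

The zero is the starting minimum, with gas-phase electronic energy. The path from the starting minimum crosses a barrier of 21.3 kcal/mol. The path was traced from one starting conformer. The profile also holds a return barrier of 32.9 kcal/mol, and the step ends 11.6 kcal/mol below its start.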